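We start at the reactant end of the path, with the whole reaction written out on the board: `N#Cc1ccc([C:5]#[N+:6][N-:2][C:3](C2CC2)=[O:9])cc1>>N#Cc1ccc(-[c:5]2[n:6][n:2][c:3](C3CC3)[o:9]2)cc1`. As drawn, from left to right, this step is a ring closure of an N-acyl nitrile imine to a 1,3,4-oxadiazole.

Let us walk through the left-hand structure atom by atom. A benzene ring carries a cyano group and, at the opposite ring position, C5. C5 is bound to N6 by a triple bond as drawn. N6 carries the formal plus charge, and its neighbour N2 carries the formal minus charge. N2 is bound to C3, and C3 bears a cyclopropyl group and a double bond to O9. So we have a chain of five atoms, C5, N6, N2, C3 and O9, with both formal charges on its two nitrogens.

Now the right-hand structure. The product has a new five-membered ring holding two nitrogens, two carbons and one oxygen, and it is drawn with no formal charges. The cyano group and the cyclopropyl group appear on both sides of the arrow.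

Which bonds do we have to keep track of? The bond that forms is C5-O9, joining the two ends of the chain. C3-O9 drops to a single bond. N2-C3 gains double-bond character. C5-N6 is drawn triple on the left and as a ring bond on the right.

We want numbers for this closure, so let us fix our conventions on the board. For everything that comes next, energies are given in electronic energy at B3LYP-D3(BJ)/def2-SVP in the gas phase and a barrier is counted from the minimum at the reactant end of the path, unless something else is named. Likewise, the charges are IAO charges and the bond orders are of Wiberg's kind, in the IAO basis. The path runs in one stage.

We keep our eyes on C5 and O9, the two atoms that the new bond joins. In the calculation, 2% of the way along the stretch of the path in which the bonds change, the electronic energy at B3LYP-D3(BJ)/def2-SVP in the gas phase lies 4.6 kcal/mol above the minimum at the reactant end of the path; C5-O9 measures 2.57 Å (bond order 0.10).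

How far has the forming bond come at the transition state? At the transition state the forming bond stands at 16% of its change in bond order; under 40% counts as early and over 60% as late, so it is early; the per cent of the stretch measures something else, the place on the way.

And where does the transition state lie on the way? The transition state lies at 29% of the stretch of the path in which the bonds change.

We look at C5 and O9 once more at that point, with the energy written beside them. 29% of the way along the stretch of the path in which the bonds change, the electronic energy at B3LYP-D3(BJ)/def2-SVP in the gas phase lies 5.9 kcal/mol above the minimum at the reactant end of the path; C5-O9 measures 2.31 Å (bond order 0.21).

From the point at 29% of that stretch the energy has 38.2 kcal/mol yet to fall to the minimum at the product end of the path. The calculation gives a reaction energy that comes to -32.3 kcal/mol in electronic energy between the minima at the two ends of the path at B3LYP-D3(BJ)/def2-SVP in the gas phase.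

How high is the climb from the reactant end? We write down a 5.9 kcal/mol barrier in electronic energy above the minimum at the reactant end of the path at B3LYP-D3(BJ)/def2-SVP in the gas phase, and beside it a 4.5 kcal/mol barrier in electronic energy above the minimum at the reactant end of the path at ωB97M-V/def2-TZVP//B3LYP-D3(BJ)/def2-SVP in the gas phase. B3LYP-D3(BJ)/def2-SVP puts this step's reaction energy too high: on the same geometries ωB97M-V/def2-TZVP gives -42.0 kcal/mol.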